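Faced with `CC(C)/[CH:5]=[S+:7]/[O-:4].Brc1ccc([CH:9]=[CH2:3])cc1>>CC(C)[C@H:5]1[S:7][O:4][C@@H:9](c2ccc(Br)cc2)[CH2:3]1`, the forecaster thought of the polarisation of both molecules. Read the drawing from the left. C5 carries the isopropyl group and is double-bonded to S7, and S7 carries O4 with its formal negative charge. On the other side stands an alkene, with a bromophenyl ring on C9 and C3 as the methylene end. Two bonds must form, C5-C3 and O4-C9, while C5-S7 and C3-C9 each drop to a single bond. The product is a five-membered ring of C5, S7, O4, C9 and C3, with the isopropyl group on C5, the bromophenyl ring on C9 and the methylene C3 between those two carbons.

The step drawn here, read from left to right, is a 1,3-dipolar cycloaddition of a sulfine (a thiocarbonyl oxide) to an alkene. Partner A is `CC(C)/[CH:5]=[S+:7]/[O-:4]`, which bears O4, C5 and S7, and partner B is `[CH2:3]=[CH:9]c1ccc(Br)cc1`, which bears C3 and C9.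

The forecaster mistakenly reasoned that C3 would be the electron-poor end of the alkene because the aryl ring would stabilise positive character at C9, an effect that would instead make C9 the electron-poor end. It reasoned that C5 would carry the larger share of the nucleophilic character, since the filled frontier orbital of the dipole should sit mainly on carbon, but this is probably mistaken, as the nucleophilic end of a sulfine is usually the oxygen. The forecaster concluded that C5-C3 should be the shorter forming bond at the transition state, and it expected O4-C9 to stay considerably longer. The forecaster argued that both new bonds would still be long and the charge separation in the dipole largely intact; it concluded that the transition state should be early. The forecaster judged the barrier from that same picture, and it guessed a length for each forming bond.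

Now the calculation. The saddle point it locates has a single imaginary frequency of 335i cm-1. Distances are the easiest thing to picture from a drawing, so the two forming bonds are the place to begin. The optimised saddle point has a C5-C3 distance of 2.11 Å at the transition state. The forecast of 2.20 Å for C5-C3 was 0.09 Å too long, which counts as a hit. On the carbon-oxygen side, the same structure has an O4-C9 distance of 2.48 Å. The forecast of 2.45 Å for O4-C9 was 0.03 Å too short, which counts as a hit. The product has a C5-C3 distance of 1.55 Å at the product end of the path and an O4-C9 distance of 1.42 Å.

Now the bonds themselves. By bond order is meant the Wiberg bond order in the IAO basis, by charge the IAO charge, at B3LYP-D3(BJ)/def2-SVP. The bond order of C5-C3 at the transition state, 0.45, is larger than that of O4-C9, 0.19. Around the old framework the saddle point has a C5-S7 bond order of 1.27 at the transition state, a C3-C9 bond order of 1.48 and an S7-O4 bond order of 1.18. C5-C3 stands at 45% of its change in bond order, and O4-C9 stands at 20% of its change in bond order. The two forming bonds have made 32% of their change in bond order on average. The blind forecast that the transition state would be early holds: the saddle point is early.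

Next comes the price of getting there. Unless something else is named, an energy here is an electronic energy with zero-point energy at ωB97M-V/def2-TZVP on geometries from B3LYP-D3(BJ)/def2-SVP in the gas phase, and a barrier is counted from the separated molecules. Both molecules have to be bent out of their relaxed shapes to reach the saddle point, and the electronic distortion energy of partner A at B3LYP-D3(BJ)/def2-SVP in the gas phase, 14.2 kcal/mol, is larger than that of partner B, 7.0 kcal/mol. With the attraction between the distorted partners brought in, the 14.2 kcal/mol of electronic energy to distort partner A, the 7.0 kcal/mol of electronic energy to distort partner B and the electronic interaction energy of -17.3 kcal/mol between them add up to the barrier of 3.9 kcal/mol in electronic energy above the separated molecules at B3LYP-D3(BJ)/def2-SVP in the gas phase. The step as a whole comes with a reaction energy of -31.1 kcal/mol in electronic energy with zero-point energy between the separate, relaxed molecules of the two sides at ωB97M-V/def2-TZVP//B3LYP-D3(BJ)/def2-SVP in the gas phase.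

Continuum solvent is the next check. Going from the gas phase to the SMD (solvation model based on density) continuum model of acetonitrile at B3LYP-D3(BJ)/def2-SVP, in electronic energy, moves the barrier, counted from the separated molecules, by 0.7 kcal/mol, which counts as about the same. Going from the gas phase to the SMD (solvation model based on density) continuum model of toluene at B3LYP-D3(BJ)/def2-SVP, in electronic energy, raises the barrier, counted from the separated molecules, by 1.2 kcal/mol.

The choice of method is the last thing to look at. On the geometries optimised at B3LYP-D3(BJ)/def2-SVP, the saddle point's and those of the minima on both sides, the barrier in electronic energy with zero-point energy above the separated molecules in the gas phase comes to 5.4 kcal/mol at B3LYP-D3(BJ)/def2-SVP, 17.5 kcal/mol at B3LYP/6-31G(d), 6.2 kcal/mol at B3LYP-D3(BJ)/6-31G(d), 12.4 kcal/mol at PBE0-D3(BJ)/def2-TZVP and 17.0 kcal/mol at ωB97M-V/def2-TZVP. The blind forecast of 17.0 kcal/mol for the barrier in electronic energy with zero-point energy above the separated molecules at ωB97M-V/def2-TZVP//B3LYP-D3(BJ)/def2-SVP in the gas phase was exactly right, which counts as a hit.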